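The reactant `C[C:1]1=[C:4](c2ccccc2Cl)[CH2:6][N:8]=[N:2][CH2:7]1` has a six-membered ring that holds two adjacent nitrogens joined by a double bond, with one carbon-carbon double bond across the ring from them. C1 bears a methyl group. C4 bears a chlorophenyl group, its chlorine on the ring carbon next to the point of attachment. C6 and C7 are methylene groups, and each stands between a nitrogen and a carbon of the double bond: C6 links C4 to N8, and C7 links C1 to N2. Neither nitrogen carries a substituent.

What becomes of this ring? The reaction as drawn is `C[C:1]1=[C:4](c2ccccc2Cl)[CH2:6][N:8]=[N:2][CH2:7]1>>C[C:1]([C:4](c1ccccc1Cl)=[CH2:6])=[CH2:7].[N:8]#[N:2]`. Two products stand on the right: the diene `C=C(C)C(=C)c1ccccc1Cl` and dinitrogen `N#N`.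

Which bonds have to break? Two bonds break, C6-N8 and C7-N2, and each joins a methylene carbon to a nitrogen. N2-N8 stays intact and rises to a triple bond, so the two nitrogens leave as one molecule.

What happens to the carbons left behind? Four carbons remain as a chain: C6, C4, C1 and C7. C6-C4 and C1-C7 rise to double bonds, and C4-C1 drops to a single bond. The methylene groups C6 and C7 become the two ends of the diene. The methyl group and the chlorophenyl group have no bond that changes, and they stay on C1 and C4 in the middle of the chain.

How high is the barrier for this step?

No structure was relaxed in a solvent: each number there rests on single points at the gas-phase geometries and is set against the gas phase; energies are electronic, at B3LYP-D3(BJ)/def2-SVP, the barrier counted from the minimum at the reactant end of the path; 0.5 kcal/mol or less counts as about the same. The calculation finds a barrier of 11.7 kcal/mol in the gas phase.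

For acetonitrile, the conductor-like model raises the barrier by 2.0 kcal/mol; SMD raises it by 2.9 kcal/mol. For toluene, the conductor-like model raises the barrier by 1.1 kcal/mol; SMD raises it by 1.8 kcal/mol. Of the two solvents in the conductor-like model, acetonitrile gives the higher barrier, by 0.9 kcal/mol.

By charge is meant the IAO charge. The labelled atoms are C1, C4, C6, N8, N2 and C7, the ring of the reactant as drawn; at them C6-N8 and C7-N2 break, C6-C4 and C1-C7 rise to double bonds, C4-C1 drops to a single bond and N2-N8 rises to a triple bond. At the transition state the labelled atoms bear about as much charge, signs aside, as at the reactant end of the path. Of every 100 steps computed alike whose labelled atoms bear about as much charge, signs aside, at the transition state, acetonitrile in the conductor-like model lowers the barrier in 51, leaves it about the same in 33 and raises it in 16: this step is one of the 16 with the higher barrier; in SMD acetonitrile raises this step's barrier.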